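`[H]/[N:9]=[C:8](/ON)[C:1](C=C)=[O:2].[H][H]`

Question: how does dihydrogen add across the chain N9, C8, C1, O2 of `[H]/N=C(/ON)C(=O)C=C`, where on the path does the saddle point lie, and how high is it?

The answer starts from the drawing. In `[H]/[N:9]=[C:8](/ON)[C:1](C=C)=[O:2]` the imine nitrogen N9 carries one hydrogen and is doubly bonded to C8. C8 bears an aminooxy group and is singly bonded to C1. C1 is the carbonyl carbon, doubly bonded to O2, and it also carries a vinyl group. The partner is `[H][H]`. The product is `C=C/[C:1]([OH:2])=[C:8](\ON)[NH2:9]`. Reading one side against the other, N9-Ha forms, O2-Hb forms and Hb-Ha breaks. Within the chain, C8-N9 drops to a single bond, C1-O2 drops to a single bond, and C8-C1 rises to a double bond. The reacting atoms N9, C8, C1, O2, Hb and Ha make up a ring of six atoms at the transition state.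

What would one expect from these structures alone? The forecaster reasoned that dihydrogen is a poor partner because its bond is strong and hard to polarise, so the barrier should be high. It thought that the lone pairs on N9 and O2 would ease the transfer, and that the vinyl group on C1 would take a little off the barrier. The forecaster argued that the aminooxy group on C8 should make N9 the more basic end, so N9 was expected to take up Ha before O2 takes up Hb. The forecaster judged the reaction to be moderately energy-releasing, so the transition state should lie near the middle of the path. It pictured a single saddle point without an intermediate, so the path should run in one stage.

Now the calculated path. Two conventions are needed. For the energies, energies are given in electronic energy at B3LYP-D3(BJ)/def2-SVP in the gas phase, unless something else is named, and a barrier is counted from the complex of the two partners. For the bonds, by bond order is meant the Wiberg bond order in the IAO basis, by charge the IAO charge.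

Look at the three bonds to hydrogen on the way up to the saddle point: at 52% of the stretch of the path in which the bonds change the electronic energy at B3LYP-D3(BJ)/def2-SVP in the gas phase is 45.8 kcal/mol above the complex of the two partners, with N9-Ha at 1.60 Å (bond order 0.22), O2-Hb at 1.40 Å (0.27), Hb-Ha at 0.89 Å (0.61).

Where does the top come? The transition state comes at 64% of the stretch of the path in which the bonds change. On its position, the blind forecast that the transition state would be central holds: judged by how far the bond changes have come, the transition state is central.

The height of that top is a 48.8 kcal/mol barrier in electronic energy above the complex of the two partners at B3LYP-D3(BJ)/def2-SVP in the gas phase. A single-point energy on the same geometry gives a 56.3 kcal/mol barrier in electronic energy above the complex of the two partners at ωB97M-V/def2-TZVP//B3LYP-D3(BJ)/def2-SVP in the gas phase. As to the height, the blind forecast of 40.0 kcal/mol for the barrier in electronic energy above the complex of the two partners at B3LYP-D3(BJ)/def2-SVP in the gas phase lies 8.8 kcal/mol under the calculated value.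

Next comes the sequence of the bonds. Hb-Ha is half changed at 59% of the stretch of the path in which the bonds change. O2-Hb is half changed at 63% of that stretch, and N9-Ha is half changed at 68% of that stretch. The blind forecast that N9-Ha would change before O2-Hb along the path stays open: the calculation does not settle it.

What remains is the product end of the stretch, where the same three distances are to be read again: at 100% of the stretch of the path in which the bonds change the electronic energy at B3LYP-D3(BJ)/def2-SVP in the gas phase is 17.7 kcal/mol above the complex of the two partners, with N9-Ha at 1.16 Å (bond order 0.85), O2-Hb at 0.99 Å (0.81), Hb-Ha at 1.46 Å (0.04).

For the shape of the whole path, the blind forecast that the path would run in one stage holds: the path runs in one stage.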